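The forecaster's first thought on seeing the structures was that the cyano group should hop from the imidic carbon to the neighbouring imine nitrogen. For my own bookkeeping, the reaction is `[H]/[N:3]=[C:9](\O)[C:1]#N>>[H]/[O+]=[C-:9]/[NH:3][C:1]#N`. Read off the drawing: in the reactant `[H]/[N:3]=[C:9](\O)[C:1]#N` the cyano carbon C1 is bonded to C9, and C9 is double-bonded to N3. In the product `[H]/[O+]=[C-:9]/[NH:3][C:1]#N` the cyano carbon is bonded to N3, and C9 keeps only the oxygen and N3 as neighbours. So N3-C1 forms and C9-C1 breaks. The three reacting atoms make a three-membered ring at the saddle point.

Now the forecast, condensed. The forecaster reasoned that the product carbon would be short of electrons, helped by lone-pair donation from oxygen and nitrogen. It thought that the cyano group on nitrogen would take away part of that help, so the product side should sit high in energy. The forecaster expected shifts of this kind to cost a lot, but it reasoned that a cyano group should migrate with less effort than an alkyl group. In the forecaster's view the migrating carbon could bridge through its pi system while the nitrogen lone pair would attack it. The forecaster pictured the barrier as the height of the product side plus the climb back from the product. The forecaster argued that such a costly step should have a transition state that looks like the product, so it guessed late. It expected the breaking bond to be heavily stretched and the new contact to be fairly short. The forecaster assumed that the short third edge of the triangle would keep both distances within bounds.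

The saddle point and the energies are the RGD1 data set's: electronic energies at B3LYP-D3/TZVP in the gas phase, each side as the set optimised it. The set assigned the saddle point to this reaction with a trained classifier and reports no path followed from it at a DFT level. Bond orders (Wiberg, IAO basis) and IAO charges are ours, at B3LYP-D3(BJ)/def2-SVP on the set's geometries.

Geometry comes before energies in these notes. The optimised saddle point has N3-C1 measuring 1.54 Å at the transition state. On that forming bond, the forecast of 1.65 Å for N3-C1 was 0.11 Å too long, which counts as a hit. The other changing edge of the triangle shows C9-C1 measuring 1.57 Å. The forecast of 1.85 Å for C9-C1 was 0.28 Å too long.

Next, the bond orders on the same triangle. The analysis gives an N3-C1 bond order of 0.70 and a C9-C1 bond order of 0.72. The third edge has a C9-N3 bond order of 1.42. Expressed as shares of change: N3-C1 has made 60% of its change in bond order, and C9-C1 has made 29% of its change in bond order. At the transition state, N3-C1 is further along than C9-C1. Averaged over both, the two forming and breaking bonds have made 45% of their change in bond order on average at the transition state. Regarding the look of the saddle point, the blind forecast that the transition state would be late does not hold: the transition state is central.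

Energies to close the notes. The calculation finds a reaction energy that comes to 34.1 kcal/mol. For the way back there is a reverse barrier above the product that comes to 40.5 kcal/mol. In the forward direction the step has a 74.6 kcal/mol barrier above the reactant. For this height, the blind forecast of 80.0 kcal/mol for the barrier was 5.4 kcal/mol too high.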